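The reaction as drawn, `N#Cc1ccc([N:8]=[N+:6]=[N-:9])cc1.CO[CH:5]=[CH2:7]>>CO[C@@H:5]1[N:9]=[N:6][N:8](c2ccc(C#N)cc2)[CH2:7]1`, requires two new bonds, N8-C7 and N9-C5. N8-N6 drops to a single bond, and C7-C5 drops to a single bond as well. The azide `N#Cc1ccc([N:8]=[N+:6]=[N-:9])cc1` is a chain of three nitrogens, N8, N6 and N9, with a formal positive charge on N6 and a formal negative charge on N9. N8 carries a benzene ring, and a cyano group stands para to it on that ring. The alkene `CO[CH:5]=[CH2:7]` has a methoxy group on C5, and C7 is its methylene end. The drawing joins N8 to C7 and N9 to C5, so a ring closes.

The product `CO[C@H:5]1[CH2:7][N:8](c2ccc(C#N)cc2)[N:6]=[N:9]1` holds a five-membered ring. In that ring N6 stands between N8 and N9, and neither formal charge remains. C5 is a stereocentre there, bearing the methoxy group, N9, C7 and a hydrogen. N8 bears the benzene ring, N6 and C7. The methyl group stays on the oxygen, and the cyano group stays on the benzene ring in the product as drawn.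

The step drawn here, read from left to right, is a 1,3-dipolar cycloaddition of an azide to an alkene.

Two conventions apply from here on. What follows is electronic energy at B3LYP-D3(BJ)/def2-SVP in the gas phase, with each barrier counted from the complex of the two partners, wherever nothing else is named. In the same way, bond orders are Wiberg bond orders in the IAO basis.

How long are N8-C7 and N9-C5 at the opening of the stretch of the path in which the bonds change? The point at 1% of the stretch of the path in which the bonds change has an electronic energy at B3LYP-D3(BJ)/def2-SVP in the gas phase of 12.1 kcal/mol above the complex of the two partners, with 2.53 Å for N8-C7 (bond order 0.05), 2.66 Å for N9-C5 (0.05).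

How high is the barrier? The calculation gives a barrier of 21.5 kcal/mol at B3LYP-D3(BJ)/def2-SVP in the gas phase, in electronic energy, above the complex of the two partners. Beside that value stands a barrier of 26.3 kcal/mol at ωB97M-V/def2-TZVP//B3LYP-D3(BJ)/def2-SVP in the gas phase, in electronic energy, above the complex of the two partners.

Where does the transition state lie? The transition state lies at 45% of the stretch of the path in which the bonds change. The atoms to look at there are again N8, C7, N9 and C5, the ends of the two new bonds. The point at 45% of the stretch of the path in which the bonds change has an electronic energy at B3LYP-D3(BJ)/def2-SVP in the gas phase of 21.5 kcal/mol above the complex of the two partners, with 2.13 Å for N8-C7 (bond order 0.34), 2.16 Å for N9-C5 (0.34).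

How far have the two forming bonds come at the transition state? Early or late is judged here by the bond orders: on average the two forming bonds have come 35% of their way at the transition state (early under 40%, late over 60%), which makes it early; the place on the way, in per cent of the stretch, is a second measure. The path has a single stage.

Past the saddle point, the bonds to look at remain N8-C7 and N9-C5. The point at 76% of the stretch of the path in which the bonds change has an electronic energy at B3LYP-D3(BJ)/def2-SVP in the gas phase of 8.0 kcal/mol above the complex of the two partners, with 1.80 Å for N8-C7 (bond order 0.74), 1.80 Å for N9-C5 (0.73). The path goes on beyond the point at 76% of that stretch: the energy there is still 30.0 kcal/mol above the minimum at the product end of the path. The step as a whole carries a -22.0 kcal/mol reaction energy at B3LYP-D3(BJ)/def2-SVP in the gas phase, in electronic energy, between the minima at the two ends of the path.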